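Start from the reactant, `C=C(C)/N=C(/N)C(C)C`, written with its labels as `C[C:2](/[N:3]=[C:4](/N)[CH:8](C)C)=[CH2:9]`. C4 is the central carbon of an amidine unit: it carries an amino group, a double bond to N3 and the isopropyl group, whose methine carbon is C8. On the other side of N3 sits C2, which bears a methyl group and a double bond to the terminal methylene carbon C9. The chain that matters therefore runs C8, C4, N3, C2, C9, with the isopropyl group at one end and the methylene carbon at the other.

The product is `C/C(CC(C)C)=N/[C-]=[NH2+]`, with labels `C/[C:2](=[N:3]/[C-:4]=[NH2+])[CH2:9][CH:8](C)C`. Here the isopropyl group hangs on C9. The bond C8-C9 forms and the bond C8-C4 breaks. In the drawings C2-C9 and N3-C4 drop to single bonds, and C2-N3 and the bond from C4 to the amino nitrogen rise to double bonds. C4 is left with two neighbours, N3 and the nitrogen of the former amino group, and is drawn with a negative formal charge next to a positively charged nitrogen. The whole isopropyl group moves from one end of the chain to the other.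

That leaves three things to ask. How high does the energy go while a carbon group travels like this? Where along the path does the transition state lie? And how do the two bonds at C8 stand at the start and at the end of the change?

Two conventions are needed for the numbers: bond orders are Wiberg bond orders in the IAO basis, and energies are given in electronic energy at B3LYP-D3(BJ)/def2-SVP in the gas phase, unless something else is named, and a barrier is counted from the minimum at the reactant end of the path.

The place to look is C8 and its two partners, C4 and C9. Near the reactant end, at 4% of the stretch of the path in which the bonds change the electronic energy at B3LYP-D3(BJ)/def2-SVP in the gas phase is 37.1 kcal/mol above the minimum at the reactant end of the path, with C8-C9 at 2.66 Å (bond order 0.02), C8-C4 at 1.80 Å (0.86).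

Next comes the top of the path, where C8 sits between its old partner and its new one. Is there one saddle point for the whole transfer, or a resting place on the way? In the calculation, the path has a single stage. As for the location, the transition state lies at 55% of the stretch of the path in which the bonds change, and judged by how far the bond changes have come, the transition state is central.

How do the two bonds at C8 pace themselves? The computed bond orders show that C8-C4 reaches half of its change at 46% of the stretch of the path in which the bonds change, while C8-C9 reaches half of its change at 58% of that stretch.

Now the cost of the climb. The path's own top corresponds to a 79.2 kcal/mol barrier in electronic energy above the minimum at the reactant end of the path at B3LYP-D3(BJ)/def2-SVP in the gas phase. A single-point energy on the same geometries yields an 84.7 kcal/mol barrier in electronic energy above the minimum at the reactant end of the path at ωB97M-V/def2-TZVP//B3LYP-D3(BJ)/def2-SVP in the gas phase.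

What remains is the product end, again with the eye on C8, C9 and C4: at 99% of the stretch of the path in which the bonds change the electronic energy at B3LYP-D3(BJ)/def2-SVP in the gas phase is 53.6 kcal/mol above the minimum at the reactant end of the path, with C8-C9 at 1.68 Å (bond order 0.93), C8-C4 at 2.64 Å (0.04).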